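Start at the reactant end, with every bond still as drawn. The starting material is `c1ccc([C:2]#[C:4][CH2:5][O:3][CH:9]=[CH2:6])cc1`, a vinyl ether of a phenyl-substituted propargyl alcohol. Follow the chain: the phenyl ring sits on the alkyne carbon C2, which is triply bonded to C4. C4 carries the methylene C5, C5 is bonded to the oxygen O3, O3 to the vinyl carbon C9, and C9 is doubly bonded to the terminal methylene C6. The product is `c1ccc([C:2]([CH2:6][CH:9]=[O:3])=[C:4]=[CH2:5])cc1`, an allene with an aldehyde side chain.

Comparing the two drawings gives the list of changes. C6-C2 forms, and this ties the vinyl terminus to the carbon that bears the phenyl ring. O3-C5 breaks, and this releases the propargylic methylene from oxygen. Around them the multiple bonds shift. C9-O3 rises to a double bond and becomes the aldehyde carbonyl. C5-C4 rises to a double bond and becomes the outer bond of the allene. C6-C9 drops to a single bond. C4-C2 is a triple bond in the reactant and the inner double bond of the allene in the product. The six reacting atoms C2, C4, C5, O3, C9 and C6 form a ring of six at the transition state.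

That leaves the questions a drawing cannot settle. Does the rearrangement pass through any intermediate? Where along the way does the transition state lie? Which of the two sigma bonds has changed further there? How high is the barrier?

Two conventions are needed: by bond order is meant the Wiberg bond order in the IAO basis, and what follows is electronic energy at B3LYP-D3(BJ)/def2-SVP in the gas phase wherever nothing else is named, with each barrier counted from the minimum at the reactant end of the path.

On the matter of an intermediate, the path runs in one stage.

Now walk along it, keeping an eye on the gap between C6 and C2 and on the length of the ether bond from O3 to C5. In the calculation, at 23% of the stretch of the path in which the bonds change the electronic energy at B3LYP-D3(BJ)/def2-SVP in the gas phase is 24.8 kcal/mol above the minimum at the reactant end of the path, with C6-C2 at 2.40 Å (bond order 0.15), O3-C5 at 1.71 Å (0.67).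

The next thing to look for is the top of the profile, and the transition state comes at 38% of the stretch of the path in which the bonds change. As for its character, judged by how far the bond changes have come, the transition state is central. Of the two sigma bonds, O3-C5 is further along than C6-C2 at the transition state. The climb to this point comes out as a barrier of 28.1 kcal/mol in electronic energy above the minimum at the reactant end of the path at B3LYP-D3(BJ)/def2-SVP in the gas phase. A single-point energy on the same geometries gives a barrier of 33.0 kcal/mol in electronic energy above the minimum at the reactant end of the path at ωB97M-V/def2-TZVP//B3LYP-D3(BJ)/def2-SVP in the gas phase.

Past the top, look at the same two distances again, now on the product side, where at 76% of the stretch of the path in which the bonds change the electronic energy at B3LYP-D3(BJ)/def2-SVP in the gas phase is 10.3 kcal/mol above the minimum at the reactant end of the path, with C6-C2 at 1.80 Å (bond order 0.78), O3-C5 at 2.23 Å (0.10).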